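What does this dioxirane do to this pyridine, and how high is the barrier of that step?

Start from what sits on the reacting atoms in `COC(=O)Cc1ccc[n:1]c1.[CH2:3]1[O:9][O:5]1>>COC(=O)Cc1ccc[n+:1]([O-:9])c1.[CH2:3]=[O:5]`. N1 is a ring nitrogen with two ring carbons as its neighbours and no substituent of its own. The side chain, a methylene carrying a methyl ester group, stands on a ring carbon two bonds away from N1. The pyridine is a six-membered ring of five carbons and one nitrogen. In the partner, C3 is a methylene carbon with two hydrogens, bonded to both O9 and O5, and O9 is bonded to O5. These three atoms make up a three-membered ring, and its two oxygens are told apart by their labels alone.

The step drawn here, read from left to right, is an oxidation of a pyridine at nitrogen to its N-oxide by a dioxirane.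

Now follow the labelled atoms. N1-O9 forms, a new bond between the ring nitrogen and one oxygen of the three-membered ring. O9-O5 breaks, and O9-C3 breaks as well. O5-C3 rises to a double bond. What is new in `COC(=O)Cc1ccc[n+:1]([O-:9])c1` is the oxygen O9 on N1, with a positive formal charge on N1 and a negative one on O9. C3 and O5 now stand apart as formaldehyde, `C=O`.

The two barriers are taken from the separated molecules; one level serves throughout, B3LYP-D3(BJ)/def2-SVP, for geometries and harmonic frequencies too; free energies are for ideal gases at 1 atm each, 298.15 K; in this class two molecules meet at the saddle point. To reach a free energy of activation the electronic barrier is corrected for zero-point energy, for thermal enthalpy and, through minus the temperature times its change, for entropy. The electronic barrier of this step, 9.4 kcal/mol, becomes 20.0 kcal/mol in free energy: the correction amounts to +10.6 kcal/mol. Two molecules become one unit at the saddle point, so free motion turns into vibration: the entropy term alone comes to +10.7 kcal/mol. The median of the corrections over 33 counted steps of this class is +11.9 kcal/mol; between +9.9 kcal/mol and +12.5 kcal/mol lie four of five; the step told here lies inside that range. With only the electronic barrier of a further step in hand: add 11.9 kcal/mol, keep 2.0 kcal/mol as margin; at least four of five counted steps lay inside. Checked on this step itself: 21.3 kcal/mol from the rule, 20.0 kcal/mol from the calculation, a distance of 1.3 kcal/mol, inside the margin.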